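`c1ccc([N+:6](=[CH2:7])[O-:4])cc1.CS[C:5]#[CH:2]>>CS[C:5]1=[CH:2][CH2:7][N:6](c2ccccc2)[O:4]1`

`c1ccc([N+:6](=[CH2:7])[O-:4])cc1.CC[C:5]#[CH:2]>>CC[C:5]1=[CH:2][CH2:7][N:6](c2ccccc2)[O:4]1`

Each of the two reactions drawn here, read from left to right, is a 1,3-dipolar cycloaddition of a nitrone to an alkyne.

The single change between the two structures is the group on C5 of the alkyne: the methylthio member has a methylthio group there, bonded through its sulfur, and the ethyl member has an ethyl group, bonded through its methylene carbon. Everything else in the two drawings of the reactants is common to both. The partner of each alkyne is the same nitrone, in which N6 carries a phenyl ring and a formal positive charge, is bonded to O4 with its formal negative charge, and is doubly bonded to the methylene carbon C7. Each alkyne is terminal: C2 bears a hydrogen atom and is triply bonded to C5. In both members two new bonds form, C7-C2 and O4-C5, and no bond breaks as drawn. C7-N6 drops to a single bond, and C2-C5 drops to a double bond. The varied group sits directly on a reacting atom: C5 is the atom that takes the new bond to O4. The products are five-membered rings closed through O4, N6, C7, C2 and C5, which keep the phenyl ring on N6 and the methylthio or ethyl group on C5.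

Each structure is the one optimised in the gas phase, with the solvent model added by a single-point calculation; two barriers that lie 1.0 kcal/mol or less apart count as too close to call; the two barriers have the same kind of zero: the separated molecules; the numbers compared are electronic energies at B3LYP-D3(BJ)/def2-SVP.

The barriers in the gas phase are 2.7 kcal/mol for the methylthio member and 4.8 kcal/mol for the ethyl member; the gap is 2.1 kcal/mol, and the lower barrier is the methylthio member's.

For the methylthio member the barrier in a conductor-like polarizable continuum model of acetonitrile is 6.0 kcal/mol, for the ethyl member it is 7.7 kcal/mol; the gap is 1.7 kcal/mol, and the lower barrier is the methylthio member's.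

From the gas phase to the conductor-like model of acetonitrile the methylthio member's barrier moves by +3.3 kcal/mol and the ethyl member's by +2.9 kcal/mol; the gap between the two, counted as the ethyl member's barrier less the methylthio member's, changes from +2.1 kcal/mol to +1.7 kcal/mol, by 0.4 kcal/mol.

Over 334 counted pairs, made of 339 reactions of this class, by size, the median move is 4.0 kcal/mol for a barrier and 0.4 kcal/mol for a gap, and eight gaps of ten move by 0.8 kcal/mol or less; 224 of the pairs have a gap that is called in the gas phase: in the conductor-like model of acetonitrile the order is kept in 197 of these, turned round in 1 and too close to call in 26; this pair is one of those counted.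

As for a further pair of this class, the gap in the gas phase carries over to the conductor-like model of acetonitrile as it is, within 0.8 kcal/mol in eight cases of ten; the barriers themselves move at least twice as far: 4.0 kcal/mol in the median against 0.4 kcal/mol; how true the continuum model is lies outside these numbers.

This pair's own move of the gap, 0.4 kcal/mol, lies within the 0.8 kcal/mol that covers eight cases of ten; the methylthio member has the lower barrier in the gas phase and in the conductor-like model of acetonitrile alike: the order holds.

How often such an estimate holds was counted on some computed cases of the class; for further cases it may hold less often.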